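The bonds at stake stand in the labelled reaction `CC[CH:8]=[C:1]=O.Fc1cc(F)cc([CH:7]=[O:5])c1>>CC[C@H:8]1[C:1](=O)[O:5][C@@H:7]1c1cc(F)cc(F)c1`: C8-C7 and C1-O5 form, and C8-C1 and C7-O5 each drop to a single bond. As drawn, from left to right, this step is a [2+2] cycloaddition of a ketene with a carbonyl compound to a beta-lactone. In the ketene, C1 is the central carbon of the cumulated unit: it bears a double bond to C8 and a double bond to an oxygen atom that carries no label, and it has no other substituent. C8 is the terminal carbon of this unit and bears one hydrogen and an ethyl group. The second molecule is an aromatic aldehyde. Its carbonyl carbon C7 bears one hydrogen and a phenyl ring and is doubly bonded to O5, which has no further substituent. The phenyl ring carries two fluorine atoms, each meta to the ring carbon joined to C7; the ring and its fluorine atoms stand outside the list of changing bonds, as do the ethyl group and the unlabelled oxygen on C1. Each molecule offers a pair of neighbouring reacting atoms: C8 and C1 from the ketene, C7 and O5 from the aldehyde. The pairs are joined crosswise, carbon to carbon at C8-C7 and carbon to oxygen at C1-O5. What is new in the product is a four-membered ring of C8, C1, O5 and C7. In this ring C1 is a lactone carbonyl carbon with its exocyclic oxygen, C8 bears the ethyl group and one hydrogen, and C7 bears the difluorophenyl ring and one hydrogen, with C8 and C7 as stereocentres of the configuration drawn. In this class two molecules meet at the saddle point; level, geometries and harmonic frequencies: B3LYP-D3(BJ)/def2-SVP, gas phase; both barriers count from the separated molecules. Vibrations keep half a quantum each even at absolute zero: the zero-point energy; its change on the way to the saddle point goes into the barrier. In electronic energy 16.3 kcal/mol, with zero-point energy 17.7 kcal/mol: this reaction's correction comes to +1.4 kcal/mol. Four in five of 380 counted reactions of the class show a correction from +1.2 kcal/mol to +1.9 kcal/mol, median +1.6 kcal/mol. A margin of 0.4 kcal/mol around the electronic barrier plus 1.6 kcal/mol took in at least four in five of these reactions: keep it for a further reaction. For this reaction the sum is 17.9 kcal/mol, the computed barrier 17.7 kcal/mol: a gap of 0.2 kcal/mol, inside the margin.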